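What can you tell me about the barrier of this step, and what do I allow for on the next one of its kind?

Let us start with the groups on and next to the reacting atoms, as drawn here: `C[C:2]#[N+:3][S-:1].CC(C)N(C)[C:9]#[N:5]>>CC(C)N(C)[c:9]1[s:1][n:3][c:2](C)[n:5]1`. The step drawn here, read from left to right, is a 1,3-dipolar cycloaddition of a nitrile sulfide to a nitrile.

Take the left-hand molecule, `C[C:2]#[N+:3][S-:1]`. Its C2 carries a methyl group and is joined by a triple bond to N3. N3 bears the formal positive charge and is bonded to S1, a terminal sulfur with the formal negative charge. The atoms S1, N3 and C2 make a chain, with the methyl group on the carbon end and a bare sulfur at the other end.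

The partner, `CC(C)N(C)[C:9]#[N:5]`, has a triple bond between C9 and N5. N5 is terminal and bears no substituent. C9 is bonded to an amine nitrogen, and that nitrogen carries a methyl group and an isopropyl group. Those two groups stand one atom away from C9.

Two bonds form, C2-N5 and S1-C9, and each joins one end of the chain to one end of the partner's triple bond. C2-N3 is drawn triple in the reactant and is no longer triple in the product; N5-C9 likewise. The bond joining S1 to N3 stays in place. What is new in the product, `C[c:2]1[n:3][s:1][c:9](N(C)C(C)C)[n:5]1`, is a five-membered ring of S1, N3, C2, N5 and C9, free of formal charges, with the methyl group on C2 and the amine nitrogen on C9.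

Counted from the separated molecules: electronic energies, gas phase, geometries from B3LYP-D3(BJ)/def2-SVP throughout. At B3LYP-D3(BJ)/def2-SVP this step's barrier is 3.0 kcal/mol, at ωB97M-V/def2-TZVP 6.9 kcal/mol: a move by +3.9 kcal/mol. In its class, 32 steps computed alike, the same change comes to +3.6 kcal/mol in the median and to between +2.9 kcal/mol and +4.1 kcal/mol in eight of ten: this step lies inside that span. For a next step of this class computed alike: add the class's median to the barrier at B3LYP-D3(BJ)/def2-SVP and allow for 0.7 kcal/mol: in eight of ten or more of these steps the sum lay that near the barrier at ωB97M-V/def2-TZVP. For this step too the sum came within the allowance: 6.6 kcal/mol, 0.3 kcal/mol from its barrier at ωB97M-V/def2-TZVP; without the median added the miss is 3.9 kcal/mol; this step is itself among the 32 steps counted.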